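`N#C/[CH:1]=[CH:3]/[CH:8]=[CH2:5].C[N:2]=[O:4]>>C[N:2]1[C@H:1](C#N)[CH:3]=[CH:8][CH2:5][O:4]1`

`[CH2:1]=[CH:3][CH:8]=[CH2:5].C[N:2]=[O:4]>>C[N:2]1[CH2:1][CH:3]=[CH:8][CH2:5][O:4]1`

The two reactions shown share their class: either one, taken from left to right as drawn, is a hetero-Diels-Alder reaction of a diene with a heterodienophile.

Both the cyano member and the hydrogen member have nitrosomethane on the left-hand side, its N2 doubly bonded to O4, and beside it a diene whose four carbons run C1, C3, C8, C5, with double bonds C1-C3 and C8-C5. On the right-hand side of each stands one molecule, a six-membered ring of N2, C1, C3, C8, C5 and O4. The right-hand side has two bonds that the left-hand side lacks: C1-N2 and C5-O4. No bond is gone. C1-C3 drops to a single bond, as do C8-C5 and N2-O4, and C3-C8 rises to a double bond. The one changed group sits on C1. In the cyano member C1 carries a cyano group on both sides, and the hydrogen member has a hydrogen in that place. C1 is itself an atom whose bonds change, and on the right-hand side the group stands on the ring carbon bonded to N2.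

The same structures, optimised at B3LYP-D3(BJ)/def2-SVP, are used for both kinds of energy, and the harmonic frequencies come from that level; a difference of 1.0 kcal/mol or less is too close to call; above that, the lower reaction energy is the more negative or less positive one; only the kind of energy changes; level and medium stay B3LYP-D3(BJ)/def2-SVP and the gas phase; right-hand side less left-hand side, taken between the separate, relaxed molecules of the two sides: that is either member's reaction energy; in the free energies the temperature is 298.15 K and each molecule is an ideal gas at 1 atm; two molecules end as one in both reactions: translation and rotation are given up for vibration, a loss of entropy that the free energy counts and the electronic energy does not. The cyano member's reaction energy in electronic energy amounts to -29.0 kcal/mol, the hydrogen member's to -36.1 kcal/mol; the difference comes to 7.1 kcal/mol, and the lower value belongs to the hydrogen member. In free energy the reaction energy of the cyano member is -10.1 kcal/mol and that of the hydrogen member -17.4 kcal/mol: the hydrogen member is lower in reaction energy by 7.3 kcal/mol. On paper, the hydrogen member's reaction forwards and the cyano member's backwards add up to an exchange, whose energy is the hydrogen member's reaction energy less the cyano member's. The shifts from electronic energy to free energy are +18.9 kcal/mol (the cyano member) and +18.7 kcal/mol (the hydrogen member); the difference was -7.1 kcal/mol and becomes -7.3 kcal/mol: a change of 0.2 kcal/mol. For 479 pairs from 470 reactions of the class, 0.3 kcal/mol is the median size of a difference's change, 18.9 kcal/mol that of a reaction energy's shift; in eight pairs out of ten the change is 0.7 kcal/mol or less; a lower member is named in electronic energy in 337 pairs; in free energy that member stays lower in 317, gives way in none, and the call is too close in 20; this pair was itself counted. In the case of one more pair from this class, carry the difference in electronic energy over unchanged; eight times out of ten the difference in free energy lies within 0.7 kcal/mol of that; in 317 of the 337 ranked pairs the lower member stays the same; the 0.3 kcal/mol of a difference compares with 18.9 kcal/mol for a reaction energy on its own: at least double; agreement between the two settings is counted; the accuracy of the harmonic treatment is a separate matter. The rule, applied to this pair, misses by 0.2 kcal/mol, within the 0.7 kcal/mol allowed; and the hydrogen member keeps the lower reaction energy from electronic energy to free energy.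

How often such an estimate holds was counted on some computed cases of the class; for further cases it may hold less often.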